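`CC[CH:5]=[C:9]=O.CC(C)(C)C=[C:2]=[O:7]`

Each ketene on the left of the drawing carries one alkyl group: an ethyl group sits directly on C5, the terminal carbon of the first ketene, whereas in the second ketene a tert-butyl group sits on the carbon next to C2, the central carbon, and O7 is the oxygen of that ketene. The step as drawn is `CC[CH:5]=[C:9]=O.CC(C)(C)C=[C:2]=[O:7]>>CC[C@H:5]1[C:9](=O)[O:7]/[C:2]1=C/C(C)(C)C`. The step drawn here, read from left to right, is a [2+2] cycloaddition of two ketenes to a 4-alkylidene beta-lactone (the diketene type). The left side consists of two separate open-chain molecules, and C9 is the central carbon of the first ketene. The right side is one molecule with a four-membered ring of three carbons and one oxygen. Two bonds form. C5-C2 joins the ethyl-bearing carbon of the first ketene to the central carbon of the second, and C9-O7 joins the central carbon of the first ketene to the oxygen of the second. C5-C9 drops to a single bond, and C2-O7 drops to a single bond. No link between two atoms is drawn as lost outright. C5 is drawn as a stereocentre of one defined configuration. C9 is now the carbonyl carbon of the lactone, and O7 is the ring oxygen. C2 is the ring carbon that bears the exocyclic double bond, and the drawing fixes the geometry of that bond with the tert-butyl group trans to O7. Both reaction energies are taken between the separate, relaxed molecules of the two sides, the reactant side's energy being taken off the product side's; a single level serves throughout, B3LYP-D3(BJ)/def2-SVP in the gas phase, for geometries and harmonic frequencies too; the class is one in which two molecules become one. For this step the calculation gives a reaction energy of -30.4 kcal/mol in electronic energy and of -25.9 kcal/mol with zero-point energy: its correction is +4.5 kcal/mol. Every vibration keeps some energy even at absolute zero, its zero-point energy; two molecules end as one, so free motion has turned into further vibrations, and the product side holds more zero-point energy. Class aside, over 22,029 computed steps in which two molecules become one, none larger than 28 non-hydrogen atoms, the corrections centre on a median of +4.5 kcal/mol, with four in five between +3.4 kcal/mol and +5.6 kcal/mol; a step of an unknown class can go by this: add 4.5 kcal/mol to its electronic reaction energy, give or take 1.1 kcal/mol. That margin comes from the classes counted, most of them cycloadditions, and holds less often outside them. +4.1 kcal/mol is the median correction of 134 counted steps of this one class; four in five of them lie from +3.8 kcal/mol to +4.7 kcal/mol; the step told here stands inside that range. To estimate the reaction energy with zero-point energy of a further step of this class, add 4.1 kcal/mol to its electronic reaction energy and allow 0.6 kcal/mol, as far as that range reaches from the median; neither margin says how accurate a reaction energy is at this level: each measures the spread of the correction. For this step the coarser estimate, -25.9 kcal/mol, meets the computed value to the tenth. The class's rule on this step: -30.4 kcal/mol plus 4.1 kcal/mol gives -26.3 kcal/mol, 0.4 kcal/mol from the computed -25.9 kcal/mol, inside the class's margin of 0.6 kcal/mol; of the two the rule by the count of molecules lands nearer.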